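Look first at what stands around the reacting atoms, before any energy comes into it. Here is the propyl member as drawn: `CCC[C:3](=O)[O:7]/[C:9](C)=[N:8]/CC>>CCC[C:3](=O)[N:8](CC)[C:9](C)=[O:7]`. Start on the left. O7 is bonded to two carbons: C3, which carries a carbonyl oxygen and the propyl group, and C9. C9 carries a methyl group and a double bond to N8, and N8 carries an ethyl group. Now compare the right side. What has to change? N8-C3 forms and O7-C3 breaks. The group on C3 travels with its carbon, from oxygen over to nitrogen. In the same step, C9-O7 rises to a double bond and C9-N8 drops to a single bond. You end up with a nitrogen that carries three carbons: the ethyl carbon, C3 and C9.

What differs from member to member? Only the group bonded directly to C3, the carbon that changes its partner. The methyl on C9 and the ethyl on N8 stay the same in all seven members. You can sort the seven groups by the atom that touches C3 and by what that atom carries. Two groups hold carbon and hydrogen alone: the propyl group you have just seen, and the tert-butyl group in `CC/[N:8]=[C:9](\C)[O:7][C:3](=O)C(C)(C)C`, whose carbon on C3 bears three methyl groups. Three groups have a saturated carbon on C3 that bears other elements. In `CC/[N:8]=[C:9](\C)[O:7][C:3](=O)C(F)F`, the difluoromethyl member, that carbon bears two fluorines. In `CC/[N:8]=[C:9](\C)[O:7][C:3](=O)C(OC)OC`, the dimethoxymethyl member, it bears two oxygens, and in `CC/[N:8]=[C:9](\C)[O:7][C:3](=O)COC(C)=O`, the acetoxymethyl member, it bears one oxygen. The remaining two groups are unsaturated at that carbon. The cyano member, `CC/[N:8]=[C:9](\C)[O:7][C:3](=O)C#N`, has a triple bond to nitrogen there, and the 4-pyridyl member, `CC/[N:8]=[C:9](\C)[O:7][C:3](=O)c1ccncc1`, joins C3 through the ring carbon opposite the ring nitrogen.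

So you have one drawn change and seven neighbours. How high is the climb for each, and what else changes from member to member along with it? Those are the open questions.

The level is ωB97M-V/def2-TZVP//B3LYP-D3(BJ)/def2-SVP in the gas phase, the energies are given in electronic energy and a barrier is counted from the reactant at its lowest located minimum, unless something else is named. The reaction you saw drawn at the start comes with a 19.6 kcal/mol barrier in electronic energy above the reactant at its lowest located minimum at ωB97M-V/def2-TZVP//B3LYP-D3(BJ)/def2-SVP in the gas phase for the propyl member. Now set members side by side, beginning with this pair: the barrier in electronic energy above the reactant at its lowest located minimum at ωB97M-V/def2-TZVP//B3LYP-D3(BJ)/def2-SVP in the gas phase for the 4-pyridyl member, 20.5 kcal/mol, is higher than that for the difluoromethyl member, 12.1 kcal/mol. Take the next pair: the barrier in electronic energy above the reactant at its lowest located minimum at ωB97M-V/def2-TZVP//B3LYP-D3(BJ)/def2-SVP in the gas phase for the dimethoxymethyl member, 16.4 kcal/mol, and that for the cyano member, 15.9 kcal/mol, are about the same. That leaves one pair: the barrier in electronic energy above the reactant at its lowest located minimum at ωB97M-V/def2-TZVP//B3LYP-D3(BJ)/def2-SVP in the gas phase for the tert-butyl member, 18.9 kcal/mol, and that for the acetoxymethyl member, 18.3 kcal/mol, are about the same. You can now write down a range of 8.4 kcal/mol between the lowest and the highest value of the barrier in electronic energy above the reactant at its lowest located minimum at ωB97M-V/def2-TZVP//B3LYP-D3(BJ)/def2-SVP in the gas phase in the series.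

What can you put beside those barriers? Begin with geometry, and look at the two bonds on C3 at the saddle point. You find N8-C3 at 1.89 Å and O7-C3 at 1.75 Å at the transition state of the propyl member, N8-C3 at 1.82 Å and O7-C3 at 1.62 Å at the transition state of the difluoromethyl member and N8-C3 at 1.84 Å and O7-C3 at 1.71 Å at the transition state of the 4-pyridyl member. Going on, you find N8-C3 at 1.89 Å and O7-C3 at 1.68 Å at the transition state of the dimethoxymethyl member and N8-C3 at 1.81 Å and O7-C3 at 1.62 Å at the transition state of the cyano member. The remaining two show N8-C3 at 1.90 Å and O7-C3 at 1.74 Å at the transition state of the tert-butyl member and N8-C3 at 1.85 Å and O7-C3 at 1.66 Å at the transition state of the acetoxymethyl member.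

Does the O7-C3 distance at the transition state go along with the barrier?

Among the seven members, in every pair that differs in both, the lower barrier in electronic energy above the reactant at its lowest located minimum at ωB97M-V/def2-TZVP//B3LYP-D3(BJ)/def2-SVP in the gas phase goes with the shorter O7-C3 distance at the transition state; in four further pairs the barrier differs though that distance does not.

Now the reaction energies, sorted by the groups you met above. The propyl group comes with a reaction energy of -16.0 kcal/mol in electronic energy between the reactant and the product, each at its lowest located minimum at ωB97M-V/def2-TZVP//B3LYP-D3(BJ)/def2-SVP in the gas phase for the propyl member. Its companion of carbon and hydrogen has a reaction energy of -10.2 kcal/mol in electronic energy between the reactant and the product, each at its lowest located minimum at ωB97M-V/def2-TZVP//B3LYP-D3(BJ)/def2-SVP in the gas phase for the tert-butyl member. The group with two fluorines has a reaction energy of -19.9 kcal/mol in electronic energy between the reactant and the product, each at its lowest located minimum at ωB97M-V/def2-TZVP//B3LYP-D3(BJ)/def2-SVP in the gas phase for the difluoromethyl member. The two groups with oxygen on that carbon have a reaction energy of -19.0 kcal/mol in electronic energy between the reactant and the product, each at its lowest located minimum at ωB97M-V/def2-TZVP//B3LYP-D3(BJ)/def2-SVP in the gas phase for the dimethoxymethyl member and a reaction energy of -18.0 kcal/mol in electronic energy between the reactant and the product, each at its lowest located minimum at ωB97M-V/def2-TZVP//B3LYP-D3(BJ)/def2-SVP in the gas phase for the acetoxymethyl member. The two unsaturated groups have a reaction energy of -20.9 kcal/mol in electronic energy between the reactant and the product, each at its lowest located minimum at ωB97M-V/def2-TZVP//B3LYP-D3(BJ)/def2-SVP in the gas phase for the cyano member and a reaction energy of -14.2 kcal/mol in electronic energy between the reactant and the product, each at its lowest located minimum at ωB97M-V/def2-TZVP//B3LYP-D3(BJ)/def2-SVP in the gas phase for the 4-pyridyl member.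

Does the reaction energy go along with the barrier here?

Among the seven members, in thirteen of the fourteen pairs that differ in both, the lower barrier in electronic energy above the reactant at its lowest located minimum at ωB97M-V/def2-TZVP//B3LYP-D3(BJ)/def2-SVP in the gas phase goes with the lower reaction energy between the reactant and the product, each at its lowest located minimum, in the other one with the higher; in three further pairs the barrier differs though the reaction energy does not.

Turn now to the electrons in the bonds: the bond orders are of Wiberg's kind, in the IAO basis, at B3LYP-D3(BJ)/def2-SVP. Where does the saddle point stand on the way from reactant to product? The transition state is central in all seven members. And how do the two bonds on C3 stand against each other? Take the acetoxymethyl group to begin with: at the transition state of the acetoxymethyl member, O7-C3 and N8-C3 are about equally far along. Turn to two other members: O7-C3 and N8-C3 are about equally far along at the transition state of the 4-pyridyl member, and at the transition state of the difluoromethyl member, N8-C3 and O7-C3 are about equally far along.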